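What has to be known before any energy is quoted? The structures come first: `C[C:2]1=[CH:5][CH:4]=[C:6]([N+](=O)[O-])[CH2:3][S:1](=O)(=O)[CH2:10]1>>C[C:2](/[CH:5]=[CH:4]\[C:6]([N+](=O)[O-])=[CH2:3])=[CH2:10].O=[S:1]=O`. S1 carries two oxygens and is bonded to two methylene carbons, C3 and C10. C3 is joined to C6, which carries the nitro group. C10 is joined to C2, which carries the methyl group. The two bonds that break are C3-S1 and C10-S1. In the drawn product, C3-C6, C4-C5 and C2-C10 rise to double bonds, while C6-C4 and C5-C2 drop to single bonds.

As drawn, from left to right, this step is a cheletropic loss of sulfur dioxide from a 2,7-dihydrothiepine 1,1-dioxide to a hexa-1,3,5-triene whose middle double bond is cis along the chain.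

How high is the barrier for this step, and what exactly does that one word cover? Which kind of energy is meant, and where does the count start? A sceptic settles the convention before accepting a number. Unless something else is named, an energy here is an electronic energy at ωB97M-V/def2-TZVP on geometries from B3LYP-D3(BJ)/def2-SVP in the gas phase, and a barrier is counted from the reactant at its lowest located minimum. On that footing, the calculation assigns the step a barrier of 36.7 kcal/mol in electronic energy above the reactant at its lowest located minimum at ωB97M-V/def2-TZVP//B3LYP-D3(BJ)/def2-SVP in the gas phase.

What happens once zero-point motion enters the count? The step then has a barrier of 34.2 kcal/mol in electronic energy with zero-point energy above the reactant at its lowest located minimum at ωB97M-V/def2-TZVP//B3LYP-D3(BJ)/def2-SVP in the gas phase. Set side by side directly, at B3LYP-D3(BJ)/def2-SVP in the gas phase, electronic energy with zero-point energy in place of electronic energy lowers the barrier, counted from the reactant at its lowest located minimum, by 2.5 kcal/mol. And the enthalpy? Its value is a barrier of 34.6 kcal/mol in enthalpy above the reactant at its lowest located minimum at ωB97M-V/def2-TZVP//B3LYP-D3(BJ)/def2-SVP in the gas phase. Free energy is the next kind to ask about, and the harmonic treatment brings a barrier of 33.3 kcal/mol in free energy (harmonic, 1 atm) above the reactant at its lowest located minimum at ωB97M-V/def2-TZVP//B3LYP-D3(BJ)/def2-SVP in the gas phase. Does the handling of the low modes matter? Handled after Grimme, they bring a barrier of 33.4 kcal/mol in free energy (low modes after Grimme, 1 atm) above the reactant at its lowest located minimum at ωB97M-V/def2-TZVP//B3LYP-D3(BJ)/def2-SVP in the gas phase.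

One further choice remains within free energy. The standard state of a free energy for a dissolved species is the reference concentration to which that free energy is referred. On the molar reference, the harmonic treatment brings a barrier of 33.3 kcal/mol in free energy (harmonic, 1 M) above the reactant at its lowest located minimum at ωB97M-V/def2-TZVP//B3LYP-D3(BJ)/def2-SVP in the gas phase. The Grimme treatment on that reference brings a barrier of 33.4 kcal/mol in free energy (low modes after Grimme, 1 M) above the reactant at its lowest located minimum at ωB97M-V/def2-TZVP//B3LYP-D3(BJ)/def2-SVP in the gas phase.

From where is the climb counted? The minimum at the reactant end of the path is a starting point of its own, and from it the step has a barrier of 36.7 kcal/mol in electronic energy above the minimum at the reactant end of the path at ωB97M-V/def2-TZVP//B3LYP-D3(BJ)/def2-SVP in the gas phase.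

Where does the step lead? The calculation shows a reaction energy in electronic energy between the minima at the two ends of the path at ωB97M-V/def2-TZVP//B3LYP-D3(BJ)/def2-SVP in the gas phase that comes to 20.5 kcal/mol. It also shows a reaction energy in electronic energy between the minima at the two ends of the path at B3LYP-D3(BJ)/def2-SVP in the gas phase that comes to 11.1 kcal/mol.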